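`CC(C)O[C:3](=[CH2:4])[CH-:1][N+:7]#[C:8]C`

How does this open chain close to a ring, and what does the closure cost?

C8-C4 is the one bond to be made, as the drawn reaction has it: `CC(C)O[C:3](=[CH2:4])[CH-:1][N+:7]#[C:8]C>>CC(C)O[C:3]1=[CH:1][N:7]=[C:8](C)[CH2:4]1`. No bond has to break outright. Let us read the left side atom by atom. C8 carries a methyl group and is triply bonded to N7, which bears the formal positive charge. N7 is joined to C1, which bears the formal negative charge and one hydrogen. C1 is joined to C3, and C3 holds the isopropoxy group and a double bond to the methylene end, C4. So the two atoms that must meet are C8, with its methyl group, and C4, with its two hydrogens, and the isopropoxy group stands on the atom next to C4. The product is a five-membered ring with one nitrogen in it. Closing that ring reshuffles the rest: C1-C3 rises to a double bond, C3-C4 drops to a single bond, and C8-N7 goes from the triple bond drawn on the left to the double bond drawn on the right. C1-N7 is drawn single on both sides. The step drawn here, read from left to right, is a 1,5-electrocyclisation of a C-vinyl nitrile ylide.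

Before we go on, charges are IAO charges and bond orders are Wiberg bond orders in the IAO basis, at B3LYP-D3(BJ)/def2-SVP.

How far apart are C8 and C4 when the system crosses the saddle point? The saddle point has a single imaginary frequency of 362i cm-1 and a C8-C4 distance of 2.47 Å at the transition state. In the closed ring the new bond has a C8-C4 distance of 1.52 Å at the product end of the path. How much of that bond exists at the saddle point? The calculation has a bond order of 0.29 for C8-C4 at the transition state, and C8-C4 stands at 23% of its change in bond order. What about the bonds that only change their order? Along the carbon chain the structure has a bond order of 1.25 for C1-C3 and a bond order of 1.51 for C3-C4. Around N7 it has a bond order of 1.93 for C8-N7 and a bond order of 1.40 for C1-N7. Where on the path does this point lie? The transition state is early, and the path runs in one stage.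

Which charges do the two ends of the new bond carry as they approach? The starting structure has -0.02 e on C8 at the reactant end of the path and -0.37 e on C4. The saddle point has 0.06 e on C8 at the transition state and -0.39 e on C4.

Now the cost you asked about: how high is the climb, and where does the step end? For the energies, the level is ωB97X-D/def2-SVP//B3LYP-D3(BJ)/def2-SVP in the gas phase and the energies are given in electronic energy, unless something else is named; a barrier is counted from the reactant at its lowest located minimum. For this ring closure the calculation gives a barrier of 14.4 kcal/mol in electronic energy above the reactant at its lowest located minimum at ωB97X-D/def2-SVP//B3LYP-D3(BJ)/def2-SVP in the gas phase. As computed, the step ends with a reaction energy in electronic energy between the separate, relaxed molecules of the two sides at ωB97X-D/def2-SVP//B3LYP-D3(BJ)/def2-SVP in the gas phase that comes to -48.3 kcal/mol.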